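Notes to self on the cycloaddition `C/[N+:2]([CH2-:5])=[CH:6]\C#N.CC(=O)[C:8]#[CH:9]>>CC(=O)[C:8]1=[CH:9][CH2:5][N:2](C)[C@@H:6]1C#N`. On seeing the structures, the forecaster thought of a dipole adding across a triple bond, with a small frontier-orbital gap between the two molecules. The forecaster reasoned that the bare methylene end C5 should be the more nucleophilic terminus, because the cyano group on C6 would drain density from that end. It reasoned that the acetyl group would make the remote alkyne carbon C9 the electrophilic site. The pair C5 and C9 was therefore expected to stand closer at the saddle point than the pair C6 and C8, so that two clearly unequal distances should result. On the energy side, the forecaster argued that an electron-rich dipole meeting an electron-poor alkyne should face a low but positive barrier. It thought that the cyano group would temper the dipole somewhat and that an alkyne would be a slightly less eager partner than an alkene. The forecaster pictured a transition state that would come early, with the reactants still close to their own shapes.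

What the drawing itself says: C6-C8 forms and C5-C9 forms, and the product `CC(=O)[C:8]1=[CH:9][CH2:5][N:2](C)[C@@H:6]1C#N` is a five-membered ring holding the nitrogen, with the acetyl group on the ring double bond and the cyano group on the saturated carbon next to nitrogen. For naming, partner A is `[CH2-:5]/[N+:2](C)=[CH:6]/C#N`, which bears N2, C5 and C6, and partner B is `[CH:9]#[C:8]C(C)=O`, which bears C8 and C9.

Now the calculation, geometry to start with. The optimised saddle point has a single imaginary frequency of 256i cm-1, and the path runs in one stage. One forming contact comes out as C6-C8 at 2.67 Å at the transition state. On this distance, the forecast of 2.65 Å for C6-C8 is 0.02 Å shorter than the calculated value and counts as a hit. The other contact is C5-C9 at 2.35 Å. The forecast of 2.25 Å for C5-C9 is 0.10 Å shorter than the calculated value and counts as a hit. For scale, the finished ring has C6-C8 at 1.52 Å at the product end of the path and C5-C9 at 1.50 Å.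

Next question: how far has the bonding come at that point? A convention before anything else: by bond order is meant the Wiberg bond order in the IAO basis, by charge the IAO charge, at B3LYP-D3(BJ)/def2-SVP. The computed values are C6-C8 with a bond order of 0.12 at the transition state and C5-C9 with a bond order of 0.24. Expressed as progress, the two forming bonds have made 15% of their change in bond order on average. The alkyne bond is still C8-C9 with a bond order of 2.60. Regarding where the saddle point sits on the path, the blind forecast that the transition state would be early holds: the transition state is early.

Orbitals and charge flow, for my own reference: the gap from the HOMO of partner B to the LUMO of partner A at B3LYP-D3(BJ)/def2-SVP, 6.0 eV, is larger than the gap from the HOMO of partner A to the LUMO of partner B at B3LYP-D3(BJ)/def2-SVP, 3.5 eV. In the saddle-point structure partner A has given up 0.16 e of charge at the transition state.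

Energies come at the end. Convention: energies are given in electronic energy at ωB97M-V/def2-TZVP//B3LYP-D3(BJ)/def2-SVP in the gas phase, unless something else is named, and a barrier is counted from the separated molecules. The ring closure as a whole has a reaction energy of -82.3 kcal/mol in electronic energy between the separate, relaxed molecules of the two sides at ωB97M-V/def2-TZVP//B3LYP-D3(BJ)/def2-SVP in the gas phase. Two other functionals are worth keeping beside the main one. One gives a barrier in electronic energy above the separated molecules at B3LYP/6-31G(d)//B3LYP-D3(BJ)/def2-SVP in the gas phase that comes to 0.1 kcal/mol. Another gives a barrier in electronic energy above the separated molecules at M06-2X/def2-TZVP//B3LYP-D3(BJ)/def2-SVP in the gas phase that comes to -3.2 kcal/mol. The reference number for these notes is a barrier in electronic energy above the separated molecules at ωB97M-V/def2-TZVP//B3LYP-D3(BJ)/def2-SVP in the gas phase that comes to -3.4 kcal/mol. For the height of the saddle point, the blind forecast of 7.0 kcal/mol for the barrier in electronic energy above the separated molecules at ωB97M-V/def2-TZVP//B3LYP-D3(BJ)/def2-SVP in the gas phase lies 10.4 kcal/mol over the calculated value.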